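What the forecaster could see: the structures, the bonds that change, the level and the medium. What it could not see: any number of the calculation.

The step as drawn: `CO[C:1](=[CH2:4])[CH2:2][O:8][C:7](N(C)C)=[S:9]>>CO[C:1]([CH2:4][S:9][C:7](N(C)C)=[O:8])=[CH2:2]`. As drawn, from left to right, this step is a concerted [3,3] rearrangement of an O-allylic thiono compound to the S-allylic thiolo compound.

Reading the left side, C1 carries the methoxy group and is double-bonded to C4. C2 joins C1 to O8, and O8 is bonded to C7. C7 carries the dimethylamino group and is double-bonded to S9. On the right side, S9 is bonded to C4, C7 is double-bonded to O8, and C1 is double-bonded to C2. So S9-C4 forms and O8-C2 breaks. C7-O8 rises to a double bond and S9-C7 drops to a single bond. On the other arm, C2-C1 rises to a double bond and C1-C4 drops to a single bond. The reacting atoms C1, C2, O8, C7, S9 and C4 form a ring of six.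

Now the forecast. The forecaster reasoned that the dimethylamino group on C7 would feed electrons into the thiocarbonyl. The forecaster took that donation to make S9 less nucleophilic (a mistake, as it makes the sulfur more nucleophilic) and O8-C2 somewhat stronger in the reactant, and concluded that this would push the barrier up. It reasoned that the methoxy group on C1 would ease the shift of the double bond and would stabilise partial positive character at C2 (the latter probably a mistake, as a donor on the middle carbon of an allyl unit cannot delocalise a positive charge at the ends). The forecaster inferred that this would bring the barrier down a little. The forecaster judged that this balance would give one definite figure for the barrier.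

For the look of the transition state, the forecaster reasoned that trading a carbon-sulfur double bond and a carbon-oxygen single bond for a carbon-oxygen double bond and a carbon-sulfur single bond should make the step strongly exothermic. It concluded that the transition state should be early and resemble the reactant. The forecaster expected O8-C2 to be only moderately stretched there. It expected S9-C4 to be still long because of the size of sulfur and the early character. S9-C4 was thought to be further from its final value than O8-C2 from its initial one, and the forecaster inferred an early saddle point from that.

Now the calculation. What follows is electronic energy at ωB97M-V/def2-TZVP on geometries from B3LYP-D3(BJ)/def2-SVP in the gas phase wherever nothing else is named, with each barrier counted from the minimum at the reactant end of the path. The step as a whole comes with a reaction energy of -2.5 kcal/mol in electronic energy between the minima at the two ends of the path at ωB97M-V/def2-TZVP//B3LYP-D3(BJ)/def2-SVP in the gas phase.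

A side note on the climb: what a continuum around the molecule does to it. Going from the gas phase to a conductor-like polarizable continuum model of acetonitrile at B3LYP-D3(BJ)/def2-SVP, in electronic energy, lowers the barrier, counted from the reactant at its lowest located minimum, by 1.4 kcal/mol. Going from the gas phase to a conductor-like polarizable continuum model of toluene at B3LYP-D3(BJ)/def2-SVP, in electronic energy, moves the barrier, counted from the reactant at its lowest located minimum, by 0.7 kcal/mol, which counts as about the same.

For the climb itself, with the saddle point and the minima on both sides kept as optimised at B3LYP-D3(BJ)/def2-SVP, the barrier in electronic energy above the minimum at the reactant end of the path in the gas phase comes to 31.8 kcal/mol at B3LYP-D3(BJ)/def2-SVP, 29.9 kcal/mol at B3LYP-D3(BJ)/def2-TZVP, 39.5 kcal/mol at ωB97X-D/def2-SVP, 37.8 kcal/mol at ωB97X-D/def2-TZVP and 37.9 kcal/mol at ωB97M-V/def2-TZVP. The blind forecast of 29.0 kcal/mol for the barrier in electronic energy above the minimum at the reactant end of the path at ωB97M-V/def2-TZVP//B3LYP-D3(BJ)/def2-SVP in the gas phase was 8.9 kcal/mol too low.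

On to the geometry. The saddle point has the six reacting atoms in a chair. The bond that breaks starts from O8-C2 measuring 1.43 Å at the reactant end of the path and stands at O8-C2 measuring 1.96 Å at the transition state. The forecast of 2.02 Å for O8-C2 was 0.06 Å too long, which counts as a hit. The bond that forms ends at S9-C4 measuring 1.86 Å at the product end of the path and has S9-C4 measuring 2.60 Å at the transition state. The forecast of 2.58 Å for S9-C4 was 0.02 Å too short, which counts as a hit.

Next, the electrons. Charges are IAO charges and bond orders are Wiberg bond orders in the IAO basis, at B3LYP-D3(BJ)/def2-SVP. The two bonds in play carry an O8-C2 bond order of 0.38 at the transition state and an S9-C4 bond order of 0.29. On the C7 side of the ring the calculation has a C7-O8 bond order of 1.37 and an S9-C7 bond order of 1.27. On the C1 side stand a C2-C1 bond order of 1.32 and a C1-C4 bond order of 1.48.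

Charges, reactant beside saddle point. The oxygen shows a charge of -0.32 e on O8 at the reactant end of the path and a charge of -0.44 e on O8 at the transition state. The sulfur shows a charge of -0.31 e on S9 at the reactant end of the path and a charge of -0.23 e on S9 at the transition state. The carbon at the breaking end shows a charge of -0.05 e on C2 at the reactant end of the path and a charge of -0.12 e on C2 at the transition state. The carbon at the forming end shows a charge of -0.38 e on C4 at the reactant end of the path and a charge of -0.27 e on C4 at the transition state.

Last question: how far along is the saddle point? The path runs in one stage. O8-C2 has made 58% of its change in bond order at the transition state, and S9-C4 has made 29% of its change in bond order. At the transition state, S9-C4 is less advanced than O8-C2, and along the path O8-C2 changes before S9-C4. On average the two forming and breaking bonds stand at 44% of their change in bond order at the transition state. As for its position on the path, the blind forecast that the transition state would be early does not hold: the saddle point is central.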